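What could the forecaster see, and what could it not? It saw the structures, the bonds that change, the level and the medium; it saw no number from the calculation. The step as drawn is `O=[C:6]1[CH2:5][C:8](c2cc(F)cc(F)c2)=[C:3](C(F)(F)F)[CH2:1][O:7]1>>O=[C:6]=[O:7].Fc1cc(F)cc([C:8](=[CH2:5])[C:3](C(F)(F)F)=[CH2:1])c1`.

As drawn, from left to right, this step is a retro-hetero-Diels-Alder loss of carbon dioxide from a 3,6-dihydro-2-pyranone to a diene.

What can anyone read off the drawing? The reactant is a six-membered ring of C6, C5, C8, C3, C1 and O7. C6 carries a carbonyl oxygen, C8 carries an aryl group with two fluorines, and C3 carries a trifluoromethyl group. Two bonds break, C5-C6 and C1-O7. C5-C8 and C3-C1 rise to double bonds, C8-C3 drops to a single bond, and O7-C6 rises to a double bond. The products are carbon dioxide and a diene.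

From there the forecaster had only reasoning to go on. The forecaster reasoned that two strong sigma bonds must stretch before the cyclic transition state delivers any stabilisation. It reasoned that the leaving fragment gains its full linear stability only once it is essentially free. The forecaster expected the aryl group on C8 and the trifluoromethyl group on C3 to help modestly. The forecaster thought that positive character at C1 would be relayed through C3 and C8 to the aryl ring as the carbon-oxygen bond loosened. It reasoned that the less polarizable C5-C6 would break later than C1-O7. The forecaster argued that a conjugated diene and a free small molecule on the product side would pull the transition state toward the middle. The forecaster expected a definite barrier, one length for C1-O7, one length for C5-C6 and a central transition state.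

Each of those claims needs its own test, and the energies need fixed terms before any of them can be read. The level is ωB97M-V/def2-TZVP//B3LYP-D3(BJ)/def2-SVP in the gas phase and the energies are given in free energy (low modes after Grimme, 1 M), unless something else is named; a barrier is counted from the reactant at its lowest located minimum.

What does the step yield overall? The balance between its two sides comes to a -12.5 kcal/mol reaction energy in free energy (low modes after Grimme, 1 M) between the separate, relaxed molecules of the two sides at ωB97M-V/def2-TZVP//B3LYP-D3(BJ)/def2-SVP in the gas phase.

How high is the climb to the saddle point, and how much does that answer depend on the functional and basis set? On the geometries optimised at B3LYP-D3(BJ)/def2-SVP, the saddle point's and those of the minima on both sides, the barrier in free energy (low modes after Grimme, 1 M) above the reactant at its lowest located minimum in the gas phase comes to 36.4 kcal/mol at B3LYP-D3(BJ)/def2-SVP, 35.3 kcal/mol at B3LYP-D3(BJ)/6-31G(d), 33.9 kcal/mol at B3LYP-D3(BJ)/def2-TZVP, 43.7 kcal/mol at M06-2X/def2-TZVP and 42.2 kcal/mol at ωB97M-V/def2-TZVP. The blind forecast of 37.0 kcal/mol for the barrier in free energy (low modes after Grimme, 1 M) above the reactant at its lowest located minimum at ωB97M-V/def2-TZVP//B3LYP-D3(BJ)/def2-SVP in the gas phase came out 5.2 kcal/mol too low.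

What does a continuum medium do to the barrier? Two of the computed cases answer that. Going from the gas phase to the SMD (solvation model based on density) continuum model of acetonitrile at B3LYP-D3(BJ)/def2-SVP, in electronic energy, moves the barrier, counted from the reactant at its lowest located minimum, by 0.1 kcal/mol, which counts as about the same. Going from the gas phase to the SMD (solvation model based on density) continuum model of toluene at B3LYP-D3(BJ)/def2-SVP, in electronic energy, moves the barrier, counted from the reactant at its lowest located minimum, by 0.5 kcal/mol, which counts as about the same.

The geometry comes next, one breaking bond at a time. How far has the carbon-carbon bond stretched at the saddle point? The path begins with a C5-C6 distance of 1.52 Å at the reactant end of the path and reaches a C5-C6 distance of 1.77 Å at the transition state. The forecast of 2.35 Å for C5-C6 came out 0.58 Å too long.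

The same question goes to the carbon-oxygen bond. Here the path begins with a C1-O7 distance of 1.43 Å at the reactant end of the path and reaches a C1-O7 distance of 2.18 Å at the transition state. The forecast of 2.05 Å for C1-O7 came out 0.13 Å too short, which counts as a hit.

A distance gives the stretch of one bond, and the position of the saddle point asks for more: how much of each bond's change has happened? That calls for a measure of bonding. By bond order is meant the Wiberg bond order in the IAO basis, by charge the IAO charge, at B3LYP-D3(BJ)/def2-SVP.

The two breaking bonds come first, and the optimised saddle point has a C5-C6 bond order of 0.61 at the transition state and a C1-O7 bond order of 0.28. What of the other bonds on the list? The same structure has a C5-C8 bond order of 1.28, a C3-C1 bond order of 1.51 and an O7-C6 bond order of 1.52. The bond between the two substituted ring carbons stands at a C8-C3 bond order of 1.30.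

Where does the charge sit on the departing unit? The ring oxygen has a charge of -0.32 e on O7 at the reactant end of the path and a charge of -0.42 e on O7 at the transition state. The carbonyl carbon has a charge of 0.52 e on C6 at the reactant end of the path and a charge of 0.54 e on C6 at the transition state.

How many stages does the path have? The path runs in one stage.

Two measures of progress remain to be set down. C5-C6 has covered 37% of the way to its product bond order at the transition state, and C1-O7 has covered 71% of the way to its product bond order. On average the two breaking bonds stand at 54% of their change in bond order. As for the place of the saddle point along the path, the blind forecast that the transition state would be central holds: this is a central transition state.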